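The forecaster's first thought goes to the drawing. Here it is: `CC[C:5](=[O:10])[CH:3]=[C:7]=[O:8].C1C[C:2](=[O:9])C1>>CC[C:5]1=[CH:3][C:7](=[O:8])[O:9][C:2]2(CCC2)[O:10]1`. As drawn, from left to right, this step is a [4+2] cycloaddition of an alpha-oxoketene with a carbonyl compound to a 1,3-dioxin-4-one. Partner A is `CC[C:5](=[O:10])[CH:3]=[C:7]=[O:8]`, which bears C3, C5, C7, O8 and O10, and partner B is `[O:9]=[C:2]1CCC1`, which bears C2 and O9.

I read the atoms and commit to them. C5 carries the ethyl group and O10. C3 links C5 to C7. C7 carries O8. C2 belongs to the four-membered ring and carries O9. Two bonds form, O10-C2 and C7-O9. The product ring holds six atoms. The four-membered ring stays in the product, and C2 ends up bearing two oxygens. On the drawing, C5-C3 gains double-bond character, while O10-C5, C3-C7 and C2-O9 each drop to a single bond. That settles the atoms. I move on.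

Now I follow the forecaster. The forecaster reasoned that C7 should be a strong electrophile between two cumulated double bonds. It reasoned that O9 should be the nucleophilic end of the ketone. It concluded that C7-O9 should be a close contact at the transition state. The forecaster judged O10 to be a weakly nucleophilic acyl oxygen. It thought that C2 would become electrophilic only as O9 began to donate. So O10-C2 should still be long at the transition state. The forecaster argued that the step should release energy and that the ketene should be reactive. It concluded that a ketone would be a reasonable reaction partner, and it judged the height of the barrier from those points. The forecaster pictured a central transition state. It guessed a length for each forming bond.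

Now the calculation. I start at the saddle point. It has a single imaginary frequency of 173i cm-1. Of the stretching of the two forming bonds in the imaginary mode, O10-C2 makes up 48%.

I take the forming bonds one at a time. The optimised structure has O10-C2 at 2.20 Å at the transition state. The forecast of 2.30 Å for O10-C2 was 0.10 Å too long, which counts as a hit. Then I turn to the bond at the ketene carbon. Here I find C7-O9 at 1.91 Å. The forecast of 1.80 Å for C7-O9 was 0.11 Å too short, which counts as a hit. For scale I go to the other end of the path. There I find O10-C2 at 1.43 Å at the product end of the path and C7-O9 at 1.38 Å.

Lengths are one measure. I want a second one. By bond order is meant the Wiberg bond order in the IAO basis, by charge the IAO charge, at B3LYP-D3(BJ)/def2-SVP. For the new contacts I read a bond order of 0.16 for O10-C2 at the transition state and a bond order of 0.33 for C7-O9. Along the chain of partner A I find a bond order of 1.22 for C5-C3, a bond order of 1.43 for C3-C7 and a bond order of 1.61 for O10-C5. The carbonyl of partner B and the ketene end give a bond order of 1.64 for C2-O9 and a bond order of 1.99 for C7-O8. How much of the change is done at this point? O10-C2 has made 17% of its change in bond order. C7-O9 has made 33% of its change in bond order. The two forming bonds have made 25% of their change in bond order on average. The blind forecast that the transition state would be central does not hold: this is an early transition state.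

I turn to the frontier orbitals. Partner A comes with the HOMO of partner A at -7.1 eV at B3LYP-D3(BJ)/def2-SVP and the LUMO of partner A at -1.6 eV at B3LYP-D3(BJ)/def2-SVP. Partner B comes with the HOMO of partner B at -6.8 eV at B3LYP-D3(BJ)/def2-SVP and the LUMO of partner B at -0.8 eV at B3LYP-D3(BJ)/def2-SVP. Two pairings are possible. The gap from the HOMO of partner B to the LUMO of partner A at B3LYP-D3(BJ)/def2-SVP, 5.1 eV, is smaller than the gap from the HOMO of partner A to the LUMO of partner B at B3LYP-D3(BJ)/def2-SVP, 6.3 eV. Does charge move between the molecules? Partner B has given up 0.14 e of charge at the transition state. Partner A has taken up 0.14 e of charge at the transition state.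

Energy comes next. Energies are given in electronic energy at ωB97M-V/def2-TZVP//B3LYP-D3(BJ)/def2-SVP in the gas phase, unless something else is named, and a barrier is counted from the separated molecules. I begin with the price of bending the molecules into their saddle-point shapes. The electronic distortion energy of partner B at B3LYP-D3(BJ)/def2-SVP in the gas phase, 3.3 kcal/mol, is smaller than that of partner A, 16.4 kcal/mol. On the other side of the ledger stands an electronic interaction energy of -22.4 kcal/mol between the two distorted partners at the transition state at B3LYP-D3(BJ)/def2-SVP in the gas phase. I look at the two ends of the step. For those I take a reaction energy in electronic energy between the separate, relaxed molecules of the two sides at ωB97M-V/def2-TZVP//B3LYP-D3(BJ)/def2-SVP in the gas phase that comes to -29.3 kcal/mol. One question remains, the climb itself. With the saddle point and the minima on both sides kept as optimised at B3LYP-D3(BJ)/def2-SVP, the barrier in electronic energy above the separated molecules in the gas phase comes to 2.4 kcal/mol at B3LYP-D3(BJ)/def2-TZVP, 4.9 kcal/mol at ωB97X-D/6-311+G(d,p), 5.7 kcal/mol at ωB97X-D/def2-TZVP and 2.9 kcal/mol at ωB97M-V/def2-TZVP. The blind forecast of 17.0 kcal/mol for the barrier in electronic energy above the separated molecules at ωB97M-V/def2-TZVP//B3LYP-D3(BJ)/def2-SVP in the gas phase was 14.1 kcal/mol too high.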